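`C/[C:8](CC#N)=[S+:6]\[O-:1].c1coc([C:2]#[CH:9])n1`

Which atoms make up the ring in which the bonds change? At the transition state the reacting atoms form a ring of five atoms: C8, S6 and O1 from one partner, C2 and C9 from the other. The reaction as drawn is `C/[C:8](CC#N)=[S+:6]\[O-:1].c1coc([C:2]#[CH:9])n1>>C[C@:8]1(CC#N)[S:6][O:1][C:2](c2ncco2)=[CH:9]1`.

What are the two partners? In `C/[C:8](CC#N)=[S+:6]\[O-:1]`, C8 is doubly bonded to S6 and S6 is singly bonded to O1, with a formal positive charge on S6 and a formal negative charge on O1. C8 also carries a methyl group and a cyanomethyl group. The other partner, `[CH:9]#[C:2]c1ncco1`, is a terminal alkyne: C9 bears the hydrogen, and C2 is joined to the oxazole at the ring carbon between its oxygen and its nitrogen.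

Which ends meet? The drawn product settles this. The terminal carbon C9 is bound to C8, and C2, the carbon with the oxazole, is bound to O1. So the two ends of the three-atom chain C8, S6, O1 reach the two carbons of the triple bond.

What becomes of the bonds? C8-C9 forms and O1-C2 forms. C8-S6 drops to a single bond, and C9-C2 drops to a double bond. The formal charges on S6 and O1 are gone in the product as drawn.

What does the product look like? `C[C@@:8]1(CC#N)[CH:9]=[C:2](c2ncco2)[O:1][S:6]1` holds a ring of five atoms in the order C8, S6, O1, C2, C9, with a double bond between C2 and C9. S6 is singly bonded to C8 and to O1. The oxazole stands on C2, and C9 keeps its hydrogen. C8 holds four different groups: methyl, cyanomethyl, S6 and C9, and the product is drawn with one configuration at this centre.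

How high is the barrier of this step?

Energies are electronic, at B3LYP-D3(BJ)/def2-SVP; the barrier is counted from the complex of the two partners; each number in a solvent rests on single points at the gas-phase geometries and is set against the gas phase; 0.5 kcal/mol or less counts as about the same.

The calculation gives this step a barrier of 21.5 kcal/mol in the gas phase.

In the conductor-like model acetonitrile lowers the barrier by 0.4 kcal/mol and toluene lowers it by 0.1 kcal/mol: both count as about the same as in the gas phase.

In SMD acetonitrile lowers the barrier by 0.8 kcal/mol and toluene lowers it by 0.2 kcal/mol: the second counts as about the same as in the gas phase.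

The conductor-like model and SMD lie within 0.5 kcal/mol of each other in the barrier, for each solvent.

The charges are IAO charges.

The labelled atoms are the carbon C8, the sulfur S6 and the oxygen O1 of the sulfur-bearing partner and the alkyne carbons C2 and C9: C8-C9 and O1-C2 form, C8-S6 drops to a single bond and C9-C2 drops to a double bond.

At the transition state the labelled atoms bear 0.36 e less charge, signs aside, than at the reactant end of the path.

In every 100 steps computed alike whose labelled atoms bear over 0.10 e less charge, signs aside, at the transition state, acetonitrile in the conductor-like model lowers the barrier in 31, raises it in 34 and leaves it about the same in 35: this step belongs to the 35 with about the same barrier; in SMD acetonitrile lowers this step's barrier. With the geometries unchanged, a better level, ωB97M-V/def2-TZVP, gives this step a gas-phase barrier of 29.4 kcal/mol.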